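In `Clc1cccc(C[C:7]#[CH:1])c1.C1CO[BH:2]O1>>Clc1cccc(C/[CH:7]=[CH:1]/[B:2]2OCCO2)c1` the bonds to be made are C1-B2 and C7-H2, and the bond to be broken is B2-H2. The step drawn here, read from left to right, is a hydroboration of an alkyne by a free monomeric borane, boron and hydrogen adding to one side over four centres. The alkyne is a terminal one: C1 is its end carbon and carries one hydrogen, while C7 is the internal alkyne carbon and is bonded to a methylene group. That methylene group links the alkyne to a benzene ring, and the ring carries a chlorine atom meta to the methylene group. The other molecule is a five-membered ring of one boron atom, two oxygen atoms and two methylene carbons, with both oxygen atoms bonded to boron and the two carbons forming the bridge between them. B2 is that boron atom, and its three bonds run to the two ring oxygens and to H2. In the product, C1-C7 is a double bond. The end carbon C1 now bears B2 and its own hydrogen, and the internal carbon C7 bears the former H2 and the methylene group. B2 has its third bond to C1, and B2 and the methylene group stand trans across the double bond as drawn. Counted from the separated molecules: electronic energies, gas phase, geometries from B3LYP-D3(BJ)/def2-SVP throughout. At B3LYP-D3(BJ)/def2-SVP this step's barrier is 29.7 kcal/mol, at ωB97M-V/def2-TZVP 31.9 kcal/mol: a move by +2.2 kcal/mol. In its class 126 steps are computed alike, median move +2.0 kcal/mol; eight of ten moves range from +1.1 kcal/mol to +3.4 kcal/mol: this step lies inside that span. Take what B3LYP-D3(BJ)/def2-SVP gives for the barrier of a next step computed alike, add the class's median, and the result estimates the ωB97M-V/def2-TZVP barrier within an allowance of 1.4 kcal/mol: it held in eight of ten or more of these steps. Taken as it is, this step's barrier at B3LYP-D3(BJ)/def2-SVP misses the one at ωB97M-V/def2-TZVP by 2.2 kcal/mol; the sum with the median is 31.7 kcal/mol, 0.2 kcal/mol the distance left: within the allowance. This step is one of the 126 steps counted.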